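`CC[N+:5](=[CH2:1])[O-:3].NC(=O)[CH:6]=[CH2:7]>>CC[N:5]1[CH2:1][C@@H:6](C(N)=O)[CH2:7][O:3]1`

`C1CC1[N+:5](=[CH2:1])[O-:3].NC(=O)[CH:6]=[CH2:7]>>NC(=O)[C@H:6]1[CH2:1][N:5](C2CC2)[O:3][CH2:7]1`

The two reactions drawn here belong to one class: read from left to right, each is a 1,3-dipolar cycloaddition of a nitrone to an alkene.

In both the ethyl member and the cyclopropyl member the alkene partner is acrylamide, with the carbamoyl group on C6 and a terminal methylene carbon at C7. The nitrone has the same three reacting atoms in both: the methylene carbon C1, the positively charged nitrogen N5 and the negatively charged oxygen O3. Two bonds form in each reaction. C1-C6 joins the methylene carbon of the nitrone to the alkene carbon that bears the carbamoyl group, and O3-C7 joins the nitrone oxygen to the terminal alkene carbon. C1-N5 drops to a single bond, and C6-C7 drops to a single bond. The formal charges on N5 and O3 are absent from the products. The one group that is changed is the substituent on N5: ethyl in the ethyl member, cyclopropyl in the cyclopropyl member. N5 takes part in neither new bond; it is the middle atom of the dipole, bonded directly to C1 and O3, the two nitrone atoms at which the new bonds form. Each product is an isoxazolidine, a saturated ring of five atoms running N5, C1, C6, C7, O3, with the carbamoyl group on C6 and the ethyl or cyclopropyl group on N5.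

A barrier means, for both members, the height above the separated molecules; which barrier is the lower is said only for gaps over 1.0 kcal/mol; all barriers here are electronic energies in the gas phase; each structure is the one optimised at B3LYP-D3(BJ)/def2-SVP, whatever the level of its energy.

At M06-2X/def2-TZVP the barrier is 5.9 kcal/mol for the ethyl member and 8.8 kcal/mol for the cyclopropyl member; the gap is 2.9 kcal/mol, and the lower barrier is the ethyl member's.

The barriers at ωB97M-V/def2-TZVP are 6.1 kcal/mol for the ethyl member and 8.5 kcal/mol for the cyclopropyl member: the two lie 2.4 kcal/mol apart, and the ethyl member has the lower barrier.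

From M06-2X/def2-TZVP to ωB97M-V/def2-TZVP the ethyl member's barrier moves by +0.2 kcal/mol and the cyclopropyl member's by -0.3 kcal/mol; the gap between the two, counted as the cyclopropyl member's barrier less the ethyl member's, changes from +2.9 kcal/mol to +2.4 kcal/mol, by 0.5 kcal/mol.

Among 268 counted pairs that 330 reactions of the class form, 0.7 kcal/mol is the median size of a barrier's move and 0.2 kcal/mol that of a gap's; eight of ten gaps move by 0.5 kcal/mol or less; counted over the 170 pairs whose gap is called at M06-2X/def2-TZVP: the same order at ωB97M-V/def2-TZVP in 159, the other order in none, too close to call in 11; this pair is one of those counted.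

As for a further pair of this class, take the gap at M06-2X/def2-TZVP as the estimate of the gap at ωB97M-V/def2-TZVP, usually to within 0.5 kcal/mol; a single barrier is another matter: its median move, 0.7 kcal/mol, is at least twice the gap's, 0.2 kcal/mol; how true either level is lies outside these numbers.

For this pair the gap's move is 0.5 kcal/mol: within the 0.5 kcal/mol of eight in ten; the ethyl member has the lower barrier at M06-2X/def2-TZVP and at ωB97M-V/def2-TZVP alike: the order holds.

How often such an estimate holds was counted on some computed cases of the class; for further cases it may hold less often.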